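In `c1coc([N+:9]([CH-:3][CH:5]=[CH2:7])=[CH2:2])c1>>c1coc([N:9]2[CH:3]=[CH:5][CH2:7][CH2:2]2)c1`, the bond to make is C2-C7, and nothing is cut outright as drawn. As drawn, from left to right, this step is a 1,5-electrocyclisation of a C-vinyl azomethine ylide. The left side is an open chain that runs C2, N9, C3, C5, C7. C2 is a methylene end, joined to N9 by a double bond, and N9 carries the formal plus charge. C3 carries one hydrogen and the formal minus charge. C5 and C7 make up the vinyl group, with C7 as its methylene end. N9 also bears the furan ring, attached through the ring carbon next to the oxygen. The right side is a neutral molecule with a five-membered ring holding one nitrogen and four carbons. C2-C7 closes that ring, and both of its carbons are methylene groups. N9-C2 drops to a single bond. C5-C7 drops to a single bond as well. C3-C5 rises to a double bond, the one carbon-carbon double bond of the new ring, with C3 bonded to N9. C3 and C5 are the two ring carbons with one hydrogen each. N9 has three single bonds, to C2, to C3 and to the furan carbon, and no formal charge. Both levels are run on one set of geometries, from B3LYP-D3(BJ)/def2-SVP; a reaction energy is the difference between the reactant and the product, each at its lowest located minimum; the comparison is of electronic energies in the gas phase. The reaction energy of this step is -45.0 kcal/mol at B3LYP-D3(BJ)/def2-SVP, -42.4 kcal/mol at B3LYP-D3(BJ)/def2-TZVP: the reaction energy shifts by +2.6 kcal/mol. Within the class, over 124 counted steps, the median shift is +2.9 kcal/mol, with eight of ten between +2.3 kcal/mol and +3.9 kcal/mol; this step, one of those counted, lies inside that span. Given a further step of the class, the reaction energy at B3LYP-D3(BJ)/def2-TZVP is estimated as the one at B3LYP-D3(BJ)/def2-SVP plus 2.9 kcal/mol; the margin is 1.0 kcal/mol, that span's farthest reach from its median; such a margin covers the move from one level to the other and says nothing of the error left at the second. On this step: -45.0 kcal/mol plus 2.9 kcal/mol gives -42.1 kcal/mol; the calculation at B3LYP-D3(BJ)/def2-TZVP has -42.4 kcal/mol; the difference, 0.3 kcal/mol, is inside the margin.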